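Notes to self on this pair, structures first. The methyl member is drawn as `C[C:8]([CH:9]=[CH2:5])=[CH2:7].N#Cc1cccc([CH:1]=[O:2])c1>>C[C:8]1=[CH:9][CH2:5][C@H:1](c2cccc(C#N)c2)[O:2][CH2:7]1`, and the acetyl member as `CC(=O)[C:8]([CH:9]=[CH2:5])=[CH2:7].N#Cc1cccc([CH:1]=[O:2])c1>>CC(=O)[C:8]1=[CH:9][CH2:5][C@H:1](c2cccc(C#N)c2)[O:2][CH2:7]1`. The aldehyde `N#Cc1cccc([CH:1]=[O:2])c1` is common to both, with C1 and O2 as its carbonyl atoms and a cyano group on the ring attached to C1. Two bonds form, C5-C1 and C7-O2, and the product carries a six-membered ring that holds O2. C1-O2 drops to a single bond, C5-C9 and C8-C7 drop to a single bond, and C9-C8 rises to a double bond.

The one change is the group on C8: methyl in one member, acetyl in the other. C8 gets no new bond of its own, but it sits right beside C7, the diene end that bonds to O2. C5, at the other end, lies two bonds away through C9.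

The forecaster reasoned that the diene would supply electrons to the carbonyl of the aldehyde. The forecaster argued that a methyl group on C8 should raise the occupied orbital of the diene slightly. It reasoned that an acetyl group would pull density out of the diene and weaken the interaction with the carbonyl. The forecaster thought that the acetyl oxygen would add a small penalty near the forming carbon-oxygen bond. The forecaster expected the methyl member to have the lower barrier, and it guessed a definite gap between the two.

The level is ωB97M-V/def2-TZVP//B3LYP-D3(BJ)/def2-SVP in the gas phase, the energies are given in electronic energy and a barrier is counted from the separated molecules, unless something else is named. The blind forecast that the methyl member would have the lower barrier does not hold: the barrier in electronic energy above the separated molecules at ωB97M-V/def2-TZVP//B3LYP-D3(BJ)/def2-SVP in the gas phase for the acetyl member, 18.4 kcal/mol, is lower than that for the methyl member, 25.2 kcal/mol. As for the size of the gap, the blind forecast of 3.0 kcal/mol for the gap by which the methyl member would lie below the other, both barriers taken in electronic energy above the separated molecules at ωB97M-V/def2-TZVP//B3LYP-D3(BJ)/def2-SVP in the gas phase, came out 9.8 kcal/mol too large. Stated as a difference, the barrier in electronic energy above the separated molecules at ωB97M-V/def2-TZVP//B3LYP-D3(BJ)/def2-SVP in the gas phase of the acetyl member lies 6.8 kcal/mol below that of the methyl member.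

Now the two transition states. Bond orders are Wiberg bond orders in the IAO basis and charges are IAO charges, at B3LYP-D3(BJ)/def2-SVP. The group stands beside C7. The bond to look at next is C7-O2. The share of its change in bond order that C7-O2 has made at the transition state of the methyl member, 40%, is smaller than that at the transition state of the acetyl member, 47%. At the transition state of the acetyl member, C7-O2 and C5-C1 are about equally far along. Then the other forming bond and the charges: the two members are about the same in the share of its change in bond order that C5-C1 has made, the charge on C5, the charge on C7, the charge on C1 and the charge on O2, all at the transition state. The transition state is central in both members.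

At the product end, the reaction energy in electronic energy between the separate, relaxed molecules of the two sides at ωB97M-V/def2-TZVP//B3LYP-D3(BJ)/def2-SVP in the gas phase for the acetyl member, -30.6 kcal/mol, is lower than that for the methyl member, -26.3 kcal/mol. For the geometry calculation itself, the barrier in electronic energy above the separated molecules at B3LYP-D3(BJ)/def2-SVP in the gas phase for the methyl member, 19.3 kcal/mol, is higher than that for the acetyl member, 12.9 kcal/mol.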